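Which bonds change between which labelled atoms in the step `COc1ccc([C:7](=O)[O:5]/[CH:3]=[N:6]/C)cc1>>COc1ccc([C:7](=O)[N:6](C)[CH:3]=[O:5])cc1`, and how high is its barrier? The reactant `C/[N:6]=[CH:3]/[O:5][C:7](=O)c1ccc(OC)cc1` has four reacting atoms in a chain: C7, O5, C3 and N6. C7 is a carbonyl carbon: it bears a doubly bonded oxygen and a benzene ring with a methoxy group para to C7, and it is singly bonded to O5. O5 links C7 to C3. C3 bears one hydrogen and stands in a double bond to N6, and N6 bears a methyl group. As drawn, from left to right, this step is a Mumm rearrangement. N6-C7 forms and O5-C7 breaks. In the same step, C3-N6 drops to a single bond and C3-O5 rises to a double bond. The product `COc1ccc([C:7](=O)[N:6](C)[CH:3]=[O:5])cc1` is an imide: N6 bears C7 and C3 as two carbonyl carbons along with its methyl group, and C3 has become a formyl carbon. In this class one molecule passes through the saddle point; level, geometries and harmonic frequencies: B3LYP-D3(BJ)/def2-SVP, gas phase; both barriers count from the reactant at its lowest located minimum. A barrier with zero-point energy is the electronic barrier plus the change in the energy that vibrations retain at absolute zero. For this step the calculation gives 23.2 kcal/mol in electronic energy and 22.3 kcal/mol with zero-point energy: its correction is -0.9 kcal/mol. Counted over 155 of the class's steps, the correction has a median of -0.8 kcal/mol; the middle four fifths reach from -1.1 kcal/mol to -0.6 kcal/mol; the step told here lies inside that range. The class's lesson for a further step: electronic barrier less 0.8 kcal/mol for the barrier with zero-point energy; a margin of 0.3 kcal/mol covered at least four in five counted steps. On this step the rule predicts 22.4 kcal/mol, the calculation finds 22.3 kcal/mol, 0.1 kcal/mol away, inside the margin.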